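The step under discussion is `CN1[CH2:1][C:9](c2cccc([N+](=O)[O-])c2)=[C:7](C)[CH2:8]1>>Cn1[cH:1][c:9](-c2cccc([N+](=O)[O-])c2)[c:7](C)[cH:8]1.[H][H]`. C1 and C8 are the two saturated ring carbons, and each is bonded to the ring nitrogen, which bears a methyl group. C1 carries H1 and is joined to C9, which bears the nitrophenyl group. C8 carries H8 and is joined to C7, which bears a methyl group. C9 and C7 are linked by the ring's double bond, so neither of these two substituents stands on a carbon that gives up hydrogen. As drawn, from left to right, this step is a loss of dihydrogen from a five-membered ring (a 1,4-elimination across the ring). The H1-C1 and C8-H8 bonds break, and the H1-H8 bond forms. As drawn, C9-C7 drops to a single bond, C1-C9 and C7-C8 each rise to a double bond, and the five-membered ring ends as a pyrrole.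

What could be estimated from these structures alone? The forecaster reasoned that the step would be costly since two strong carbon-hydrogen bonds should be stretched before the H1-H8 bond and the gain of the pyrrole ring could pay for them. It thought that the lone pair on nitrogen should help the transition state. It expected the effects of the nitrophenyl and methyl groups to nearly cancel. For the reaction energy it reasoned that the two lost carbon-hydrogen bonds and the lost double bond would be offset by the new bond and the pyrrole ring. The two sides were expected to lie close in energy, with the product side slightly above.

The level is ωB97M-V/def2-TZVP//B3LYP-D3(BJ)/def2-SVP in the gas phase and the energies are given in electronic energy, unless something else is named; a barrier is counted from the reactant at its lowest located minimum. Bare electronic energy is the place to start. At the saddle point the calculation gives a barrier in electronic energy above the reactant at its lowest located minimum at ωB97M-V/def2-TZVP//B3LYP-D3(BJ)/def2-SVP in the gas phase that comes to 48.0 kcal/mol. The blind forecast of 42.0 kcal/mol for the barrier in electronic energy above the reactant at its lowest located minimum at ωB97M-V/def2-TZVP//B3LYP-D3(BJ)/def2-SVP in the gas phase was 6.0 kcal/mol too low.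

Other kinds of energy describe the same saddle point. Zero-point energy enters first, in a barrier in electronic energy with zero-point energy above the reactant at its lowest located minimum at ωB97M-V/def2-TZVP//B3LYP-D3(BJ)/def2-SVP in the gas phase that comes to 43.4 kcal/mol. Enthalpy comes next, with a barrier in enthalpy above the reactant at its lowest located minimum at ωB97M-V/def2-TZVP//B3LYP-D3(BJ)/def2-SVP in the gas phase that comes to 43.0 kcal/mol. The free energy of activation is the difference in Gibbs free energy between the saddle point and the reactant, the quantity that fixes the rate constant in transition-state theory. Free energy itself brings a barrier in free energy (harmonic, 1 atm) above the reactant at its lowest located minimum at ωB97M-V/def2-TZVP//B3LYP-D3(BJ)/def2-SVP in the gas phase that comes to 43.9 kcal/mol. The low modes enter in a barrier in free energy (low modes after Grimme, 1 atm) above the reactant at its lowest located minimum at ωB97M-V/def2-TZVP//B3LYP-D3(BJ)/def2-SVP in the gas phase that comes to 43.8 kcal/mol. The standard state completes the series with a barrier in free energy (low modes after Grimme, 1 M) above the reactant at its lowest located minimum at ωB97M-V/def2-TZVP//B3LYP-D3(BJ)/def2-SVP in the gas phase that comes to 43.8 kcal/mol.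

The zero of the count is a separate matter. A second starting point gives a barrier in electronic energy above the minimum at the reactant end of the path at ωB97M-V/def2-TZVP//B3LYP-D3(BJ)/def2-SVP in the gas phase that comes to 48.0 kcal/mol.

The step leads on to the products. The path ends with a reaction energy of 5.8 kcal/mol in electronic energy between the minima at the two ends of the path at ωB97M-V/def2-TZVP//B3LYP-D3(BJ)/def2-SVP in the gas phase. It also has a reaction energy of 3.9 kcal/mol in electronic energy between the minima at the two ends of the path at B3LYP-D3(BJ)/def2-SVP in the gas phase. The step carries a reaction energy of 7.5 kcal/mol in electronic energy between the separate, relaxed molecules of the two sides at ωB97M-V/def2-TZVP//B3LYP-D3(BJ)/def2-SVP in the gas phase. The blind forecast of 3.0 kcal/mol for the reaction energy in electronic energy between the separate, relaxed molecules of the two sides at ωB97M-V/def2-TZVP//B3LYP-D3(BJ)/def2-SVP in the gas phase was 4.5 kcal/mol too low.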